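Which bonds have to be made and broken in `O=c1o[c:2](C(F)(F)F)[cH:8][cH:3][cH:1]1.CO[C:6]#[C:4]C>>CO[C:6]1=[C:4](C)[C@:2]2(C(F)(F)F)OC(=O)[C@H:1]1[CH:3]=[CH:8]2`, and what barrier does it have?

As drawn, from left to right, this step is a Diels-Alder reaction of a 2-pyrone with an alkyne.

Two bonds form, C1-C6 and C2-C4, and each joins a carbon of the pyrone ring to a carbon of the alkyne. No bond breaks outright as drawn: the remaining changes are changes of bond order between atoms that stay joined.

Take the pyrone. It is a six-membered ring of five carbons and one oxygen. The ring oxygen stands between C2 and the carbonyl carbon, and the carbonyl carbon is joined to C1. From C2 the ring runs on through C8 and C3 to C1. C2 bears the trifluoromethyl group, and C8, C3 and C1 bear one hydrogen each. Written with alternating bonds, the ring has double bonds at C8-C2 and C1-C3 and a single bond at C3-C8. The new bonds go to C1 and C2, the two ends of this four-carbon stretch.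

Now the alkyne. Its triple bond is C6-C4; C6 bears a methoxy group and C4 a methyl group. The two ends of each molecule carry different groups, so the pairing matters: as drawn, the methoxy-bearing C6 joins C1, and the methyl-bearing C4 joins C2.

In the product a new six-membered ring of carbon atoms runs through C1, C6, C4, C2, C8 and C3. C8-C2 and C1-C3 drop to single bonds, C3-C8 rises to a double bond, and C6-C4 is now a double bond. C1 keeps its hydrogen and C2 its trifluoromethyl group, and the ring oxygen and the carbonyl group form a bridge between these two atoms.

B3LYP-D3(BJ)/def2-SVP for energies, geometries and harmonic frequencies alike, ideal gases at 298.15 K and 1 atm each; in this class two molecules meet at the saddle point, and barriers count from the separated molecules. Added here are the changes in zero-point energy and thermal enthalpy and the entropy term, which is minus the temperature times the change in entropy. This reaction's barrier: 18.2 kcal/mol in electronic energy, 33.2 kcal/mol in free energy; the correction is +15.0 kcal/mol. The entropy term alone comes to +14.9 kcal/mol: at the saddle point two molecules move as one unit, and free motion has turned into vibration. 157 reactions counted for the class: a median correction of +13.5 kcal/mol, four in five between +12.4 kcal/mol and +14.8 kcal/mol; here it lies over that range. Adding 13.5 kcal/mol to the electronic barrier of each of these reactions gave the one in free energy to within 1.3 kcal/mol in at least four cases in five: the margin to keep. For this reaction the sum is 31.7 kcal/mol, the computed barrier 33.2 kcal/mol: a gap of 1.5 kcal/mol, outside the margin.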